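Start with what the drawing puts on the reacting atoms: `FC(F)(F)[C:7]1=[C:8](c2ccco2)[C@H:6]2CC[C@@H:5]1[C:1]2=[O:2]>>[O+:2]#[C-:1].FC(F)(F)[C:7]1=[CH:5]CC[CH:6]=[C:8]1c1ccco1`. In the reactant, the carbonyl carbon C1 bridges C5 and C6, and each of those two ring carbons carries one hydrogen and one methylene group of the two-carbon bridge. Next to C5 stands C7, which bears the trifluoromethyl group; next to C6 stands C8, which bears the furan ring. C7 and C8 share the double bond of the third bridge.

The drawing also tells what has to change. C6-C1 breaks and C5-C1 breaks, C1-O2 rises to a triple bond, and C1 leaves with O2 as carbon monoxide. In the six-membered ring that remains, C6-C8 rises to a double bond, C7-C5 rises to a double bond, and C8-C7 drops to a single bond. As drawn, from left to right, this step is a cheletropic loss of carbon monoxide from a cyclic ketone to a diene.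

What has to be known about this step? How high does its saddle point lie, and how much does that height depend on the level at which it is counted? The saddle point and the minima on both sides were optimised at B3LYP-D3(BJ)/def2-SVP; every other level is a single point on those geometries. Unless something else is named, barriers are counted from the reactant at its lowest located minimum and given in electronic energy, in the gas phase, at B3LYP-D3(BJ)/def2-SVP.

Take the height of the saddle point first. The optimised structures give a barrier that comes to 37.4 kcal/mol above the reactant at its lowest located minimum, in electronic energy at B3LYP-D3(BJ)/def2-SVP in the gas phase. The first single point brings a barrier that comes to 36.8 kcal/mol above the reactant at its lowest located minimum, in electronic energy at M06-2X/6-311+G(d,p)//B3LYP-D3(BJ)/def2-SVP in the gas phase. The second single point brings a barrier that comes to 42.2 kcal/mol above the reactant at its lowest located minimum, in electronic energy at ωB97X-D/def2-TZVP//B3LYP-D3(BJ)/def2-SVP in the gas phase.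

What separates the two sides of the step in energy? The calculation puts that gap at a reaction energy that comes to 13.6 kcal/mol between the separate, relaxed molecules of the two sides, in electronic energy at B3LYP-D3(BJ)/def2-SVP in the gas phase. The first single point returns a reaction energy that comes to 8.0 kcal/mol between the separate, relaxed molecules of the two sides, in electronic energy at M06-2X/6-311+G(d,p)//B3LYP-D3(BJ)/def2-SVP in the gas phase. The second single point returns a reaction energy that comes to 12.4 kcal/mol between the separate, relaxed molecules of the two sides, in electronic energy at ωB97X-D/def2-TZVP//B3LYP-D3(BJ)/def2-SVP in the gas phase.

How far does the height of the saddle point depend on the level, then? Take the single points in the same sequence, each against the level of the geometry. From B3LYP-D3(BJ)/def2-SVP to M06-2X/6-311+G(d,p)//B3LYP-D3(BJ)/def2-SVP the barrier, counted from the reactant at its lowest located minimum, moves by 0.6 kcal/mol: the two values count as about the same; both barriers are in electronic energy in the gas phase. For the remaining level, from B3LYP-D3(BJ)/def2-SVP to ωB97X-D/def2-TZVP//B3LYP-D3(BJ)/def2-SVP the barrier, counted from the reactant at its lowest located minimum, rises by 4.8 kcal/mol; both barriers are in electronic energy in the gas phase.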